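`O=c1o[cH:7][cH:1][c:2](C(F)(F)F)[cH:3]1.CO[C:5]#[C:4]C>>CO[C:5]1=[C:4](C)[C@@H:3]2C(=O)O[C@H:7]1[CH:1]=[C:2]2C(F)(F)F`

`CO[c:2]1[cH:1][cH:7]oc(=O)[cH:3]1.CO[C:5]#[C:4]C>>CO[C:2]1=[CH:1][C@@H:7]2OC(=O)[C@H:3]1[C:4](C)=[C:5]2OC`

As drawn, from left to right, either reaction is a Diels-Alder reaction of a 2-pyrone with an alkyne.

The two structures differ at one place: the group on C2 of the pyrone is trifluoromethyl in the trifluoromethyl member and methoxy in the methoxy member. Each pyrone is a six-membered ring made of the carbonyl carbon, the ring oxygen, C7, C1, C2 and C3, with the carbonyl carbon bonded to C3 on one side and to the ring oxygen on the other. The alkyne is the same molecule in both reactions: C4 carries a methyl group, C5 carries a methoxy group, and C4-C5 is the triple bond. Two bonds form, C3-C4 and C7-C5, and the drawing shows no bond breaking. In the ring, C3-C2 and C1-C7 drop to a single bond, while C2-C1 rises to a double bond. C4-C5 ends as a double bond. The changed group sits next to a reacting atom: C2 takes part in neither new bond, and it is directly bonded to C3. C1 stands between C2 and C7. Each product is a bicycle with C3 and C7 as bridgeheads, joined by three bridges of two atoms each: the carbonyl carbon with the ring oxygen, C1 with C2, and C4 with C5. The changed group stays on C2 in the product.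

Every barrier below is an electronic energy at B3LYP-D3(BJ)/def2-SVP; both media are asked on one set of geometries, optimised in the gas phase; either member's barrier starts from the separated molecules; which barrier is the lower is said only for gaps over 1.0 kcal/mol. For the trifluoromethyl member the barrier in the gas phase is 16.2 kcal/mol, for the methoxy member it is 22.0 kcal/mol: the trifluoromethyl member has the lower one, by 5.8 kcal/mol. In a conductor-like polarizable continuum model of toluene one finds a barrier of 16.9 kcal/mol for the trifluoromethyl member and of 22.8 kcal/mol for the methoxy member: the two lie 5.9 kcal/mol apart, and the trifluoromethyl member has the lower barrier. The trifluoromethyl member's barrier moves by +0.7 kcal/mol from the gas phase to the conductor-like model of toluene, the methoxy member's by +0.8 kcal/mol; taken as the methoxy member's barrier less the trifluoromethyl member's, the gap is +5.8 kcal/mol in the gas phase and +5.9 kcal/mol in the conductor-like model of toluene, a move of 0.1 kcal/mol. Taking the counted pairs of the class together, 533 pairs of 315 reactions, 0.7 kcal/mol is the median size of a barrier's move and 0.2 kcal/mol that of a gap's; eight of ten gaps move by 0.5 kcal/mol or less; of the 344 pairs whose gap is called in the gas phase, the order is kept in the conductor-like model of toluene by 320, turned round by none and too close to call for 24; the count holds this pair too. If a further pair of this class is in question, the estimate of the gap in the conductor-like model of toluene is the gap in the gas phase, to within 0.5 kcal/mol in eight cases of ten; the barriers themselves move at least twice as far: 0.7 kcal/mol in the median against 0.2 kcal/mol; none of these numbers says how accurate the continuum model is. This pair's own move of the gap, 0.1 kcal/mol, lies within the 0.5 kcal/mol of eight in ten; the trifluoromethyl member has the lower barrier in the gas phase and in the conductor-like model of toluene alike: the order holds.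

How often such an estimate holds was counted on some computed cases of the class; for further cases it may hold less often.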